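`[BH3-:5][NH3+:3].FC(F)(F)c1ccc([C:4](C(F)(F)F)=[O:7])cc1>>[BH2:5][NH2:3].FC(F)(F)c1ccc([C@@H:4](C(F)(F)F)[OH:7])cc1`

`[BH3-:5][NH3+:3].Cc1ccc([C:4](C(F)(F)F)=[O:7])cc1>>[BH2:5][NH2:3].Cc1ccc([C@@H:4](C(F)(F)F)[OH:7])cc1`

The two reactions shown share their class: either one, taken from left to right as drawn, is a transfer of two hydrogens from an amine borane to a carbonyl group.

Between the 4-(trifluoromethyl)phenyl member and the 4-methylphenyl member a single group is exchanged: the benzene ring of the ketone carries a trifluoromethyl group in the former and a methyl group in the latter. The left-hand side of each reaction holds two molecules: the amine borane, with formal charges on B5 and N3, and an aryl trifluoromethyl ketone with its carbonyl group between C4 and O7. The right-hand side also holds two molecules: an uncharged molecule in which B5 and N3 each bear two hydrogens, and a secondary alcohol. In both reactions, H3-O7 and H5-C4 are the new bonds on the right-hand side, whereas H3-N3 and B5-H5 are gone. C4-O7 drops to a single bond. C4 has three neighbours on the left-hand side and four on the right-hand side, H5 being the new one. The exchanged group stands on none of the atoms whose bonds change, and next to none of them. It is bonded to the ring carbon opposite the one that carries C4, three ring bonds away from that carbon, and it has this position on both sides. The trifluoromethyl group bonded directly to C4 is present in both members and is a separate group from the exchanged one.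

What is compared throughout is the reaction energy at B3LYP-D3(BJ)/def2-SVP in the gas phase; lower means further towards the negative; at 1.0 kcal/mol or less apart, two reaction energies are too close to call; a reaction energy is, for both members, the difference between the separate, relaxed molecules of the two sides, left-hand side subtracted from right-hand side; structures are not part of the comparison: reactants and products are those of B3LYP-D3(BJ)/def2-SVP, and so are the harmonic frequencies; in the free energies the temperature is 298.15 K and each molecule is an ideal gas at 1 atm.

For the reaction energy in electronic energy the calculation returns -24.9 kcal/mol for the 4-(trifluoromethyl)phenyl member and -22.7 kcal/mol for the 4-methylphenyl member; the two differ by 2.2 kcal/mol, with the 4-(trifluoromethyl)phenyl member the lower.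

In free energy, -23.4 kcal/mol is computed as the reaction energy of the 4-(trifluoromethyl)phenyl member, -21.3 kcal/mol as that of the 4-methylphenyl member; the two differ by 2.1 kcal/mol, with the 4-(trifluoromethyl)phenyl member the lower.

The difference, the 4-methylphenyl member's reaction energy less the 4-(trifluoromethyl)phenyl member's, is what a formal exchange would cost or give: the 4-methylphenyl member's reaction forwards together with the 4-(trifluoromethyl)phenyl member's backwards.

Between electronic energy and free energy the shifts in reaction energy are +1.5 kcal/mol for the 4-(trifluoromethyl)phenyl member, +1.4 kcal/mol for the 4-methylphenyl member; the difference between the two changes by 0.1 kcal/mol, from +2.2 kcal/mol to +2.1 kcal/mol.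

For this class the count runs over 271 pairs, which draw on 249 reactions: one reaction energy shifts by 2.0 kcal/mol and a pair's difference by 0.4 kcal/mol (median sizes); in eight pairs out of ten the difference changes by 0.8 kcal/mol at most; for the 198 pairs that can be ranked in electronic energy, the ranking in free energy is the same in 184, reversed in none and too close to call in 14; this pair is part of that count.

For one more pair from the class, estimate the difference in free energy by the one in electronic energy; eight times out of ten the two lie within 0.8 kcal/mol; in 184 of the 198 ranked pairs the lower member stays the same; for a single reaction energy the median shift is 2.0 kcal/mol, two times the difference's 0.4 kcal/mol or more; what is measured is the change of the kind of energy, not the error of the harmonic treatment.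

This pair's own difference changes by 0.1 kcal/mol between the two settings, within the rule's 0.8 kcal/mol; and the 4-(trifluoromethyl)phenyl member keeps the lower reaction energy from electronic energy to free energy.

How often such an estimate holds was counted on some computed cases of the class; for further cases it may hold less often.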